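Here is the problem as it is set. Take the step `C[N:8]1[C:2](C)=[C:3](N)[CH:6]1C>>C/[N:8]=[C:2](C)\[C:3](N)=[CH:6]/C`, in which a four-membered ring with one nitrogen atom opens to an open chain. On the convention: barriers are counted from the reactant as the data set optimised it on its own; unless something else is named they are given in electronic energy, in the gas phase, at B3LYP-D3/TZVP. The RGD1 data set reports no path followed from this saddle point at a DFT level; it assigned the saddle point to this reaction with a trained classifier; the energies, at B3LYP-D3/TZVP, are the set's own, and the bond orders and charges are ours, at B3LYP-D3(BJ)/def2-SVP on the set's geometries. The data set lists this step in the opposite direction: the side told here as the reactant is the one that it lists as the product, and the barrier told here is counted from the data set's own energies of the saddle point and of that side. You are asked how high the barrier is and where the transition state stands between the two sides.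

Now the solution, and you begin with the drawings. What is in the ring? Four atoms: N8, C2, C3 and C6. N8 carries a methyl group, C2 carries a methyl group, C3 carries the amino group, and C6 carries a methyl group and one hydrogen. In the reactant the one double bond of the ring is drawn from C2 to C3. Which bonds change? C6-N8 breaks. C3-C6 rises to a double bond. C3-C2 drops to a single bond. C2-N8 rises to a double bond. The product is one molecule, an open chain with two double bonds separated by one single bond. All four reacting atoms belong to the ring, so the transition state is a ring of four atoms.

How would you estimate the barrier from the drawings alone? A forecaster who saw only the structures tried. The forecaster pictured the step as the nitrogen version of the opening of an all-carbon four-membered ring with one double bond. It reasoned that the lone pair on N8 would weaken the bond that has to break. It thought that the amino group on C3 would help the new double bond to C6. The forecaster concluded that the barrier should be below that of the all-carbon ring. For the breaking bond, the forecaster reasoned that a carbon-nitrogen bond is shorter to begin with, so that its stretched length should stay a little under that of the carbon case.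

What does the calculation give for the climb? It gives a barrier of 42.4 kcal/mol in electronic energy at B3LYP-D3/TZVP in the gas phase (above the reactant as the data set optimised it on its own). On the barrier: the blind forecast of 26.0 kcal/mol for the barrier in electronic energy at B3LYP-D3/TZVP in the gas phase (above the reactant as the data set optimised it on its own) came out 16.4 kcal/mol too low.

And the two sides against each other? The calculation gives a reaction energy of -17.2 kcal/mol in electronic energy at B3LYP-D3/TZVP in the gas phase (between the molecules of the two sides, each as the data set optimised it on its own). For the way back it gives a 59.6 kcal/mol reverse barrier in electronic energy at B3LYP-D3/TZVP in the gas phase (above the product as the data set optimised it on its own).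

Next you ask what the breaking bond looks like at the saddle point. The calculation gives a C6-N8 distance of 2.20 Å at the transition state. On that distance: the forecast of 2.05 Å for C6-N8 came out 0.15 Å too short, which counts as a hit.

How far has each bond changed there? A word on the measures you need: bond orders are Wiberg bond orders in the IAO basis and charges are IAO charges, at B3LYP-D3(BJ)/def2-SVP on the data set's geometries. The calculation gives a bond order of 0.54 for C6-N8 at the transition state. On its share of the change: C6-N8 has made 45% of its change in bond order. The other three ring bonds show a bond order of 1.25 for C3-C6, a bond order of 1.47 for C3-C2 and a bond order of 1.31 for C2-N8. Is charge found on the two atoms that part? The calculation gives a charge of -0.09 e on C6 and a charge of -0.30 e on N8.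

That leaves the second thing you were asked, the position of the saddle point: the transition state is central.

In short: a barrier of 42.4 kcal/mol in electronic energy at B3LYP-D3/TZVP in the gas phase (above the reactant as the data set optimised it on its own); a central transition state.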